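Which bonds between the labelled atoms have to be made and broken in `C/[N:1]=[C:3](\C)[O:2][c:5]1ccccc1-c1ccco1>>C[N:1]([C:3](C)=[O:2])[c:5]1ccccc1-c1ccco1`?

As drawn, from left to right, this step is a Chapman rearrangement.

The bond to be made is C5-N1, and the bond to be broken is C5-O2. C5 passes from O2 to N1.

What does the reactant look like around these atoms? It is an aryl imidate. C3 carries a methyl group, a double bond to N1 and a single bond to O2. N1 carries a methyl group of its own, and O2 links C3 to the benzene ring at C5. The chain C5-O2-C3-N1 has four atoms, and the new bond joins its two ends.

What is the product? It is an amide whose nitrogen, N1, is bonded to three carbons: its methyl carbon, C3 and C5. C3 carries its methyl group and is the carbonyl carbon, with O2 as the carbonyl oxygen.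

What becomes of the two bonds at C3? O2-C3 rises to a double bond, and C3-N1 drops to a single bond.

What sits beside the migrating carbon? C5 is a benzene ring carbon that bears no hydrogen. One of its two ring neighbours carries a hydrogen, and the other carries a furan ring, joined through the furan carbon next to the furan oxygen. Neither structure carries a formal charge.

The level is B3LYP-D3(BJ)/def2-SVP throughout, and the kind of energy is electronic; barriers are heights above the reactant at its lowest located minimum; a solvent model enters by single points alone, on the geometries optimised in the gas phase. This step's barrier stands at 39.8 kcal/mol in the gas phase and at 38.2 kcal/mol in a conductor-like polarizable continuum model of acetonitrile; the shift with the change of medium is -1.6 kcal/mol. Among the steps counted for the class, 151 in all, eight of ten shifts lie from -3.5 kcal/mol to -1.1 kcal/mol, around a median of -2.1 kcal/mol; this step, itself counted, lies within that span. As for a further step of this class, take 2.1 kcal/mol off its barrier in the gas phase to estimate the one in the conductor-like model of acetonitrile, plus or minus 1.4 kcal/mol (so far does the span reach from its median); that margin is on the change of medium alone; more than half of the median shift is margin here (1.4 kcal/mol of 2.1 kcal/mol): the direction carries to a further step, the size much less so. This step's barrier by the rule is 39.8 kcal/mol less 2.1 kcal/mol, which is 37.7 kcal/mol, while the conductor-like model of acetonitrile gives 38.2 kcal/mol; the gap, 0.5 kcal/mol, lies inside the margin; had nothing been taken off, 1.6 kcal/mol would lie between the two.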